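Which bonds have to be made and broken in `C[C@H:3](c1ccoc1)[OH:4].CC(C)[CH:1]=[O:6]>>C[C:3](c1ccoc1)=[O:4].CC(C)[CH2:1][OH:6]`?

H3-C1 and H4-O6 have to be made, and H3-C3 and O4-H4 have to be broken. As drawn, from left to right, this step is an uncatalysed transfer of two hydrogens from an alcohol to a carbonyl group.

The alcohol is `C[C@@H:3]([OH:4])c1ccoc1`, a secondary alcohol. Its carbon C3 is a stereocentre and bears a methyl group, H3, the hydroxyl oxygen O4 and a furan ring. That ring is joined to C3 through a ring carbon that has no bond to the ring oxygen. O4 carries H4. The carbonyl partner is `CC(C)[CH:1]=[O:6]`, an aldehyde: C1 bears its own hydrogen, an isopropyl group and O6, which it holds by a double bond.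

C3-O4 rises to a double bond in the ketone `C[C:3](=[O:4])c1ccoc1`, whose C3 bears no hydrogen and is no longer a stereocentre. C1-O6 drops to a single bond in the primary alcohol `CC(C)[CH2:1][OH:6]`, whose C1 now bears the former H3 beside its own hydrogen and whose O6 bears the former H4.

The two barriers are taken from the separated molecules; one level serves throughout, B3LYP-D3(BJ)/def2-SVP in the gas phase, for geometries and harmonic frequencies too; in this class two molecules meet at the saddle point. No vibration is ever at rest; what all of them keep at absolute zero is the zero-point energy, and its change enters the barrier. With zero-point energy the barrier of this step reads 13.4 kcal/mol, in electronic energy 16.4 kcal/mol: they differ by the correction, -3.0 kcal/mol. 131 steps counted for the class: a median correction of -2.4 kcal/mol, four in five between -2.9 kcal/mol and -2.0 kcal/mol; this step's correction lies under that range. With only the electronic barrier of a further step in hand: take off 2.4 kcal/mol, keep 0.5 kcal/mol as margin; at least four of five counted steps lay inside. 16.4 kcal/mol less 2.4 kcal/mol leaves 14.0 kcal/mol; computed: 13.4 kcal/mol; the gap, 0.6 kcal/mol, lies outside the margin. This step's electronic barrier is better taken from ωB97M-V/def2-TZVP, which on the same geometries gives 25.1 kcal/mol.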